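A forecaster working blind could see the two structures, the bonds that change, the level and the medium, and it could see no number of the calculation. The reaction as drawn is `CC/[N:2]=[CH:5]/[CH:6]=[N+:8]=[N-:1]>>CC[n:2]1[cH:5][cH:6][n:8][n:1]1`. As drawn, from left to right, this step is a ring closure of an alpha-diazoimine to a 1,2,3-triazole. In the open chain the ethyl group stands on N2, N2 is joined to C5 by a double bond, C5 is joined to C6, and C6 carries the diazo unit of N8 and the terminal N1. Each of C5 and C6 bears one hydrogen. The product as drawn is a five-membered ring with the ethyl group on one of its nitrogens. The new bond N2-N1 forms between the imine nitrogen and the terminal diazo nitrogen.

From these structures one would expect a strong driving force, with a diazo group giving way to a stable triazole ring. The forecaster reasoned that so exothermic a closure should reach its transition state early. The new bond between N2 and N1 was expected to be still long at that point. The forecaster assumed that the lowest reactant minimum would be an extended form of the chain. It reasoned that turning the chain about the bond between C5 and C6 would add a conformational cost to the barrier, so that N1 could reach N2. The forecaster judged that little further distortion would be needed beyond bending the diazo unit and pyramidalizing the terminal nitrogen (the latter a mistake, as N1 has too few neighbours to become pyramidal). The barrier should stay low on that account, even with the conformational cost folded in.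

The account from the calculation starts with the shape of the path. The path has a single stage. The saddle point carries a single imaginary frequency of 189i cm-1. Energies come next, and energies are given in electronic energy at ωB97M-V/def2-TZVP//B3LYP-D3(BJ)/def2-SVP in the gas phase, unless something else is named, and a barrier is counted from the reactant at its lowest located minimum. Across the step the calculation gives a reaction energy of -26.9 kcal/mol in electronic energy between the separate, relaxed molecules of the two sides at ωB97M-V/def2-TZVP//B3LYP-D3(BJ)/def2-SVP in the gas phase. The climb to the saddle point comes out as a 9.6 kcal/mol barrier in electronic energy above the reactant at its lowest located minimum at ωB97M-V/def2-TZVP//B3LYP-D3(BJ)/def2-SVP in the gas phase. The blind forecast of 13.0 kcal/mol for the barrier in electronic energy above the reactant at its lowest located minimum at ωB97M-V/def2-TZVP//B3LYP-D3(BJ)/def2-SVP in the gas phase lies 3.4 kcal/mol over the calculated value.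

For the forming bond, the optimised structures give an N2-N1 distance of 1.34 Å at the product end of the path and an N2-N1 distance of 2.27 Å at the transition state. The forecast of 2.05 Å for N2-N1 is 0.22 Å shorter than the calculated value.

By bond order is meant the Wiberg bond order in the IAO basis, by charge the IAO charge, at B3LYP-D3(BJ)/def2-SVP. The atoms at the two ends of the forming bond come first, and the path has N2 with a charge of -0.31 e at the reactant end of the path and N2 with a charge of -0.27 e at the transition state. Its partner appears as N1 with a charge of -0.08 e at the reactant end of the path and N1 with a charge of -0.05 e at the transition state. The new link itself shows an N2-N1 bond order of 0.32, and N2-N1 stands at 21% of its change in bond order. Along the rest of the ring atoms the structure has a C5-C6 bond order of 1.20, an N2-C5 bond order of 1.73 and an N8-N1 bond order of 2.21. The blind forecast that the transition state would be early holds: the transition state is early.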